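This case begins at the reactant end of the path, with `CS[C:4](=[S:1])[O:5][CH2:6]/[CH:2]=[CH:3]/C1CCC1`. In that structure C4 is bonded to a sulfur bearing a methyl group, by a double bond to S1, and by a single bond to O5. O5 is bonded to the methylene carbon C6, C6 to C2, and C2 stands in a double bond to C3, which bears a cyclobutyl ring of four carbons. The change under discussion is drawn as `CS[C:4](=[S:1])[O:5][CH2:6]/[CH:2]=[CH:3]/C1CCC1>>CS[C:4]([S:1][C@H:3](C1CCC1)[CH:2]=[CH2:6])=[O:5]`. As drawn, from left to right, this step is a [3,3] rearrangement of an O-allylic thiono compound to the S-allylic thiolo compound, drawn as one step.

Reading across the arrow, S1 ends up bonded to C3, and O5 has parted from C6. So S1-C3 forms and O5-C6 breaks. C4-O5 rises to a double bond, and S1-C4 drops to a single bond. C6-C2 rises to a double bond, and C2-C3 drops to a single bond. C3 now carries the ring, a hydrogen, S1 and C2, and C6 is the terminal carbon of the new alkene. In the calculation, the ring formed by the reacting atoms S1, C4, O5, C6, C2 and C3 at the transition state has six atoms and is a boat. The drawing leaves open how these changes are spaced along the path and how high the path climbs.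

Two conventions apply to what comes. Here the level is B3LYP-D3(BJ)/def2-SVP in the gas phase, energies are told in electronic energy and a barrier is measured from the minimum at the reactant end of the path, save where something else is named. Bond orders are Wiberg bond orders in the IAO basis.

Where does the transition state lie in the stretch of the path in which the bonds change? 33% of the stretch of the path in which the bonds change lies before the transition state. The atoms to watch are S1 and C3, O5 and C6. Once 33% of the stretch of the path in which the bonds change lies behind, the electronic energy at B3LYP-D3(BJ)/def2-SVP in the gas phase has come to 23.4 kcal/mol above the minimum at the reactant end of the path; S1-C3 measures 2.65 Å (bond order 0.26), O5-C6 measures 1.96 Å (0.37). The saddle point has a barrier that comes to 23.4 kcal/mol in electronic energy above the minimum at the reactant end of the path at B3LYP-D3(BJ)/def2-SVP in the gas phase. Beside it stands a barrier that comes to 28.8 kcal/mol in electronic energy above the minimum at the reactant end of the path at ωB97M-V/def2-TZVP//B3LYP-D3(BJ)/def2-SVP in the gas phase.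

Which of the two bonds has come further at the transition state? At the transition state, S1-C3 is less advanced than O5-C6. How far have S1-C3 and O5-C6 come by then in bond order? The two forming and breaking bonds have made 43% of their change in bond order at the transition state, on average: by that measure (under 40% early, over 60% late) it is central; where it lies on the way, in per cent of the stretch, is another measure.

Do the two bonds change together or one after the other? Along the path O5-C6 changes before S1-C3. Bond by bond, O5-C6 reaches half of its change at 29% of the stretch of the path in which the bonds change, and S1-C3 reaches half of its change at 51% of that stretch. The path has a single stage.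

Then the same atoms, S1, C3, O5 and C6, come into view once more. Once 76% of the stretch of the path in which the bonds change lies behind, the electronic energy at B3LYP-D3(BJ)/def2-SVP in the gas phase has come to 13.5 kcal/mol above the minimum at the reactant end of the path; S1-C3 measures 2.24 Å (bond order 0.70), O5-C6 measures 2.43 Å (0.05). At 76% of that stretch the path is not yet at its end: the energy there lies 23.1 kcal/mol above the minimum at the product end of the path. The step has a reaction energy that comes to -9.6 kcal/mol in electronic energy between the minima at the two ends of the path at B3LYP-D3(BJ)/def2-SVP in the gas phase.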